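`CC(=O)c1ccc(/[CH:8]=[CH:3]/[CH2:6][S:1][C:9]#[N:2])cc1`

Start with what sits around the reacting atoms. S1 is bonded to the methylene carbon C6 on one side and to the cyano carbon C9 on the other, and C9 is triple-bonded to N2. C6 is joined to C3, C3 is double-bonded to C8, and C8 carries the aryl ring. That ring has an acetyl group at the opposite ring position. The step as drawn is `CC(=O)c1ccc(/[CH:8]=[CH:3]/[CH2:6][S:1][C:9]#[N:2])cc1>>CC(=O)c1ccc([C@@H:8]([CH:3]=[CH2:6])[N:2]=[C:9]=[S:1])cc1`. The step drawn here, read from left to right, is a [3,3]-sigmatropic rearrangement of an allylic cyanate or thiocyanate to an isocyanate or isothiocyanate. N2-C8 forms and S1-C6 breaks. C3-C8 drops to a single bond, N2-C9 drops to a double bond, and C6-C3 and S1-C9 rise to double bonds.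

The forecaster expected the path to run in a single stage through one cyclic transition state. It reasoned that the aryl ring on C8 would help carry positive character on the allyl fragment. The forecaster also reasoned that the thiocyanate fragment would leave readily by spreading negative charge over sulfur, carbon and nitrogen. Breaking of S1-C6 should therefore lead, and forming of N2-C8 should lag. The forecaster judged that one bond far along and the other not would put the transition state midway, neither early nor late. The forecaster expected the aryl ring and the acetyl group to offset each other in the height of the barrier.

Now for the path. For all that comes, energies are given in electronic energy at B3LYP-D3(BJ)/def2-SVP in the gas phase and a barrier is counted from the minimum at the reactant end of the path, unless something else is named. By bond order is meant the Wiberg bond order in the IAO basis, by charge the IAO charge.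

The atoms to watch are N2, C8, S1 and C6. 2% of the way along the stretch of the path in which the bonds change, the electronic energy at B3LYP-D3(BJ)/def2-SVP in the gas phase lies 5.7 kcal/mol above the minimum at the reactant end of the path; N2-C8 measures 2.77 Å (bond order 0.02), S1-C6 measures 2.00 Å (0.82).

Where does the transition state lie? The transition state comes at 54% of the stretch of the path in which the bonds change. The blind forecast that the transition state would be central holds: the two forming and breaking bonds have made 56% of their change in bond order at the transition state, on average: by that measure (under 40% early, over 60% late) it is central; where it lies on the way, in per cent of the stretch, is another measure.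

How high does the path go? The calculation gives a barrier that comes to 26.8 kcal/mol above the minimum at the reactant end of the path, in electronic energy at ωB97M-V/def2-TZVP//B3LYP-D3(BJ)/def2-SVP in the gas phase. The path itself has a barrier that comes to 18.4 kcal/mol above the minimum at the reactant end of the path, in electronic energy at B3LYP-D3(BJ)/def2-SVP in the gas phase. The blind forecast of 26.0 kcal/mol for the barrier in electronic energy above the minimum at the reactant end of the path at B3LYP-D3(BJ)/def2-SVP in the gas phase came out 7.6 kcal/mol too high.

Do S1-C6 and N2-C8 change together or one after the other? The blind forecast that S1-C6 would change before N2-C8 along the path holds: along the path N2-C8 lags behind S1-C6. S1-C6 reaches half of its change at 31% of the stretch of the path in which the bonds change, and N2-C8 reaches half of its change at 63% of that stretch. As for the form of the path, the blind forecast that the path would run in one stage holds: along the path the bonds change in one stage.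

Beyond the transition state, attention goes back to N2-C8 and S1-C6. 74% of the way along the stretch of the path in which the bonds change, the electronic energy at B3LYP-D3(BJ)/def2-SVP in the gas phase lies 12.0 kcal/mol above the minimum at the reactant end of the path; N2-C8 measures 1.68 Å (bond order 0.72), S1-C6 measures 2.99 Å (0.06). The path goes on beyond the point at 74% of that stretch: the energy there is still 17.6 kcal/mol above the minimum at the product end of the path. The step has a -5.6 kcal/mol reaction energy between the minima at the two ends of the path, in electronic energy at B3LYP-D3(BJ)/def2-SVP in the gas phase.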